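The six-membered ring in `CC(C)(C)[C@@H:3]1[CH:9]=[CH:1][CH2:8][CH:11]=[CH:4]1>>CC(C)(C)[c:3]1[cH:9][cH:1][cH:8][cH:11][cH:4]1.[H][H]` carries a tert-butyl group on C3, and C3 also bears H3. The ring neighbours of C3 are the alkene carbons C9 and C4. Opposite C3 in the ring stands C8, a methylene carbon that holds H8 and is flanked by the alkene carbons C1 and C11. As drawn, from left to right, this step is a loss of dihydrogen from a cyclohexa-1,4-diene to an arene. Two bonds break, H3-C3 and C8-H8, and one forms, H3-H8. The tert-butyl group stays on C3 in the arene.

How high is the saddle point between these structures, and which number deserves the name "the barrier" while the kind of energy and the starting point of the count remain open? Unless something else is named, an energy here is an electronic energy at ωB97M-V/def2-TZVP on geometries from B3LYP-D3(BJ)/def2-SVP in the gas phase, and a barrier is counted from the reactant at its lowest located minimum. On this convention, the calculation places the step at a barrier of 48.5 kcal/mol in electronic energy above the reactant at its lowest located minimum at ωB97M-V/def2-TZVP//B3LYP-D3(BJ)/def2-SVP in the gas phase.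

What do the vibrations do to this number? The first correction brings a barrier of 43.6 kcal/mol in electronic energy with zero-point energy above the reactant at its lowest located minimum at ωB97M-V/def2-TZVP//B3LYP-D3(BJ)/def2-SVP in the gas phase. Taken as a shift, going from electronic energy to electronic energy with zero-point energy at B3LYP-D3(BJ)/def2-SVP in the gas phase lowers the barrier, counted from the reactant at its lowest located minimum, by 4.9 kcal/mol. The next kind of energy comes with a barrier of 43.2 kcal/mol in enthalpy above the reactant at its lowest located minimum at ωB97M-V/def2-TZVP//B3LYP-D3(BJ)/def2-SVP in the gas phase. As a shift, going from electronic energy to enthalpy at B3LYP-D3(BJ)/def2-SVP in the gas phase lowers the barrier, counted from the reactant at its lowest located minimum, by 5.4 kcal/mol.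

The free energy of activation is the difference in standard Gibbs free energy between the saddle point and the starting state, the quantity that enters the rate constant of transition-state theory. For this step, the computed value is a barrier of 44.2 kcal/mol in free energy (harmonic, 1 atm) above the reactant at its lowest located minimum at ωB97M-V/def2-TZVP//B3LYP-D3(BJ)/def2-SVP in the gas phase. As a shift, going from electronic energy to free energy (harmonic, 1 atm) at B3LYP-D3(BJ)/def2-SVP in the gas phase lowers the barrier, counted from the reactant at its lowest located minimum, by 4.3 kcal/mol. A separate treatment of the low modes leads to a barrier of 44.0 kcal/mol in free energy (low modes after Grimme, 1 atm) above the reactant at its lowest located minimum at ωB97M-V/def2-TZVP//B3LYP-D3(BJ)/def2-SVP in the gas phase. With the other standard state, the harmonic treatment has a barrier of 44.2 kcal/mol in free energy (harmonic, 1 M) above the reactant at its lowest located minimum at ωB97M-V/def2-TZVP//B3LYP-D3(BJ)/def2-SVP in the gas phase, and the low-mode treatment has a barrier of 44.0 kcal/mol in free energy (low modes after Grimme, 1 M) above the reactant at its lowest located minimum at ωB97M-V/def2-TZVP//B3LYP-D3(BJ)/def2-SVP in the gas phase.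

From where is the count taken? The reactant here is a single molecule. The minimum at the reactant end of the path is a starting point of its own, and for it the calculation has a barrier of 48.5 kcal/mol in electronic energy above the minimum at the reactant end of the path at ωB97M-V/def2-TZVP//B3LYP-D3(BJ)/def2-SVP in the gas phase.

Where does the step lead? It ends in `CC(C)(C)c1ccccc1` and `[H][H]`. The step has a reaction energy of -1.0 kcal/mol in electronic energy between the minima at the two ends of the path at ωB97M-V/def2-TZVP//B3LYP-D3(BJ)/def2-SVP in the gas phase. The calculation also gives a reaction energy of -3.8 kcal/mol in electronic energy between the minima at the two ends of the path at B3LYP-D3(BJ)/def2-SVP in the gas phase.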